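How far along its path does the saddle point lie in this step, `[Cl:1][C:9][Cl:7].CCOC[C:3]#[CH:2]>>CCOC[C:3]1=[CH:2][C@@:9]1([Cl:1])[Cl:7]`, and where does that stand among steps of its kind?

Let us start with the bonds that have to be made, and take the drawing slowly. Two new bonds form, C9-C2 and C9-C3, and both of them end on the carbene carbon C9. No bond breaks as drawn. The bond C2-C3 is a triple bond in the alkyne and a double bond in the product. As drawn, from left to right, this step is an addition of a singlet carbene to an alkyne (a cyclopropene forms).

Now look at each molecule in turn. The carbene, `[Cl:1][C:9][Cl:7]`, is one carbon bearing two chlorine atoms. Its carbon C9 has just two neighbours, Cl1 and Cl7, and it is drawn with no formal charge. It carries no hydrogen and no carbon group.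

The alkyne, `[CH:2]#[C:3]COCC`, is a short ether with a triple bond at one end of its chain. Read along the chain from the right of this drawing: an ethyl group, the ether oxygen, a methylene group, then C3, then C2. The two ends of the triple bond differ. C2 is the terminal carbon and bears one hydrogen. C3 bears the methylene group, and that methylene group links it to the oxygen. The oxygen is therefore one carbon away from C3 and two carbons away from C2, and it is bonded to neither reacting carbon.

The product, `CCOC[C:3]1=[CH:2][C:9]1([Cl:1])[Cl:7]`, holds a three-membered ring, and this ring is the cyclopropene that the class names. Its ring atoms are C2, C3 and C9. Count the neighbours of each one in the product. C9 now has four: Cl1, Cl7, C2 and C3. Both chlorine atoms stay on it, so the ring carbon C9 is a carbon with two chlorines. C2 has three neighbours: C3, C9 and its hydrogen. C3 also has three: C2, C9 and the methylene group. The ethoxymethyl chain stays whole on C3, and the ring double bond lies between C2 and C3.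

How far a bond has come means the share that it has made of its change in Wiberg bond order between the path's two ends; energies are electronic, at B3LYP-D3(BJ)/def2-SVP, in the gas phase, counted from the complex of the two partners. 4.1 kcal/mol is the barrier, -66.2 kcal/mol the reaction energy. The saddle point has C9-C2 at 2.54 Å (bond order 0.29) and C9-C3 at 2.12 Å (bond order 0.31). On the mean the two forming bonds have come 27% of their way at the saddle point; the 45 steps of its class computed alike show a median of 26%, eight of ten between 18% and 31%: this step lies inside that span. Cut in two at their median reaction energy, -66.8 kcal/mol, these steps part so: the more downhill half has its saddle points at a median of 26%, the other half at 24%: in this class the two halves do not part clearly; this step is of the less downhill half. Three classes computed alike, in the order of their median reaction energies, each with that median and with the median of how far the bonds have come at its saddle points: this step's class, 45 steps: -66.8 kcal/mol, 26%; a 1,3-dipolar cycloaddition of an azide to an alkene, 434 steps: -21.0 kcal/mol, 35%; an electrocyclic ring opening of a cyclobutene, 210 steps: -9.5 kcal/mol, 45%.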